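`Cl[C:7](=[CH2:6])[CH:3]=[O:2].C1C[CH:9]=[CH:1]1`

Start with the ring of six reacting atoms at the saddle point, C6, C7, C3, O2, C9 and C1, in this reaction: `Cl[C:7](=[CH2:6])[CH:3]=[O:2].C1C[CH:9]=[CH:1]1>>Cl[C:7]1=[CH:3][O:2][C@@H:9]2CC[C@@H:1]2[CH2:6]1`. As drawn, from left to right, this step is a hetero-Diels-Alder reaction of a heterodiene with an alkene. The heterodiene `[CH2:6]=[C:7](Cl)[CH:3]=[O:2]` is an unsaturated aldehyde: terminal methylene carbon C6, then C7 carrying the chlorine, then aldehyde carbon C3 with its one hydrogen, double-bonded to O2. The alkene `[CH:9]1=[CH:1]CC1` is cyclobutene, with its double bond C1-C9 in a four-membered ring; C1 and C9 each bear one hydrogen and one ring methylene. The transition state is endo. Two bonds form: C6-C1 and O2-C9. C3-O2, C6-C7 and C1-C9 each drop to a single bond, and C7-C3 rises to a double bond. New in the product `Cl[C:7]1=[CH:3][O:2][C@@H:9]2CC[C@@H:1]2[CH2:6]1` is a six-membered ring fused to the four-membered one along C1-C9; O2 now bears C3 and C9, and the chlorine stands on a ring double bond. Both barriers count from the separated molecules, at B3LYP-D3(BJ)/def2-SVP, with geometries and harmonic frequencies of that level, as ideal gases at 298.15 K and 1 atm each; in this class two molecules meet at the saddle point. Three terms lead from the electronic barrier to the free energy of activation: zero-point energy, thermal enthalpy, and minus the temperature times the entropy, each as a change. For this step the calculation gives 11.9 kcal/mol in electronic energy and 26.3 kcal/mol in free energy: its correction is +14.4 kcal/mol. +13.5 kcal/mol is the entropy term by itself: where two molecules moved and turned freely, one unit does so at the saddle point, and the rest has become vibration. Over 153 counted steps of the class: a median correction of +14.6 kcal/mol, +13.8 kcal/mol to +15.5 kcal/mol for four in five; this step's correction lies inside that range. For a further step of the class: its electronic barrier plus 14.6 kcal/mol, margin 0.9 kcal/mol: enough in at least four of five counted steps. On this step the rule predicts 26.5 kcal/mol, the calculation finds 26.3 kcal/mol, 0.2 kcal/mol away, inside the margin.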